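The 4-(methoxycarbonyl)phenyl member: `COC(=O)c1ccc([C:4]#[N+:5][CH-:8][C:2](C)=[CH2:6])cc1>>COC(=O)c1ccc([C:4]2=[N:5][CH:8]=[C:2](C)[CH2:6]2)cc1`. The difluoromethyl member: `C[C:2](=[CH2:6])[CH-:8][N+:5]#[C:4]C(F)F>>C[C:2]1=[CH:8][N:5]=[C:4](C(F)F)[CH2:6]1`.

The two reactions drawn here belong to one class: read from left to right, each is a 1,5-electrocyclisation of a C-vinyl nitrile ylide.

The single change between the two structures is the group on C4. The 4-(methoxycarbonyl)phenyl member carries a benzene ring there, joined to C4 through a ring carbon, with the ester group para to that link. The difluoromethyl member carries a difluoromethyl group there, joined to C4 through its own carbon. The rest of the two reactants is the same: an open chain of C4, N5, C8, C2 and C6. C4 is triple-bonded to N5, which bears the formal positive charge. C8 bears one hydrogen and the formal negative charge, and it is singly bonded to N5 and to C2. C2 bears a methyl group and is double-bonded to C6, a methylene end.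

In both reactions C4-C6 forms and joins the two ends of the chain. C2-C6 drops to a single bond, and C8-C2 rises to a double bond. As drawn, no bond breaks, and C4 and N5 are joined by a double bond in the products. The changed group stands directly on C4, one of the two atoms of the new bond, and it remains there in the product. Each product is a neutral five-membered ring with one nitrogen, one carbon-nitrogen double bond, one carbon-carbon double bond and one methylene carbon.

One set of geometries, from the gas phase, serves both media; all barriers here are electronic energies from one level, B3LYP-D3(BJ)/def2-SVP; a barrier means, for both members, the height above the reactant at its lowest located minimum; which barrier is the lower is said only for gaps over 1.0 kcal/mol.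

The barriers in the gas phase are 12.6 kcal/mol for the 4-(methoxycarbonyl)phenyl member and 13.8 kcal/mol for the difluoromethyl member; the gap is 1.2 kcal/mol, and the lower barrier is the 4-(methoxycarbonyl)phenyl member's.

For the 4-(methoxycarbonyl)phenyl member the barrier in a conductor-like polarizable continuum model of toluene is 12.7 kcal/mol, for the difluoromethyl member it is 13.9 kcal/mol; the 4-(methoxycarbonyl)phenyl member's is the lower by 1.2 kcal/mol.

With the change of medium the 4-(methoxycarbonyl)phenyl member's barrier moves by +0.1 kcal/mol and the difluoromethyl member's by +0.1 kcal/mol: taken as the difluoromethyl member's barrier less the 4-(methoxycarbonyl)phenyl member's, the gap is +1.2 kcal/mol before the change and after, the same to the tenth.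

Over 117 counted pairs, made of 104 reactions of this class, a barrier's move has a median size of 0.2 kcal/mol, a gap's move one of 0.1 kcal/mol, and eight of ten gaps move by no more than 0.3 kcal/mol; of the 58 pairs whose gap is called in the gas phase, the order in the conductor-like model of toluene is the same in 54, the reverse in none and too close to call in 4; the count takes in this pair too.

If a further pair of this class is in question, the gap in the conductor-like model of toluene is usually found within 0.3 kcal/mol of the gap in the gas phase; a single barrier is another matter: its median move, 0.2 kcal/mol, is at least twice the gap's, 0.1 kcal/mol; how true the continuum model is lies outside these numbers.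

For this pair the gap's move is 0.0 kcal/mol: within the 0.3 kcal/mol that covers eight cases of ten; the order of the two holds, with the 4-(methoxycarbonyl)phenyl member the lower in the gas phase as in the conductor-like model of toluene.

How often such an estimate holds was counted on some computed cases of the class; for further cases it may hold less often.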